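Let us put the step on the board: `N#CC[N:9]=[N+:4]=[N-:8].C/[CH:5]=[CH:6]/C1CCC1>>C[C@H:5]1[N:9](CC#N)[N:4]=[N:8][C@@H:6]1C1CCC1`. Two bonds have to be made, N9-C5 and N8-C6. The drawing has no bond that vanishes outright. N9-N4 drops to a single bond, and C5-C6 drops to a single bond. As drawn, from left to right, this step is a 1,3-dipolar cycloaddition of an azide to an alkene.

Now we read the structures. N9 is the azide nitrogen that carries the methylene group with the cyano group on it. N4 is the middle nitrogen, with a formal plus charge, and N8 is the end nitrogen, with a formal minus charge. C5 carries a methyl group, and C6 carries a four-membered carbon ring. Walking round the product, we pass C5, N9, N4, N8 and C6 and come back to C5: a five-membered ring, with no formal charge on any of its atoms.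

The saddle point of this step has the reacting atoms in a ring of five atoms. We locate that saddle point and the minima on both sides at B3LYP-D3(BJ)/def2-SVP, and every other level is a single point on those geometries. How high does the saddle point lie? And how far does that figure move when we keep these structures and change the level?

Before any energy goes on the board, we fix the convention: unless something else is named, barriers are counted from the separated molecules and given in electronic energy, in the gas phase, at B3LYP-D3(BJ)/def2-SVP. We start with the level that keeps the functional and changes the basis set: from B3LYP-D3(BJ)/def2-SVP to B3LYP-D3(BJ)/6-31G(d)//B3LYP-D3(BJ)/def2-SVP the barrier, counted from the separated molecules, falls by 1.3 kcal/mol; both barriers are in electronic energy in the gas phase. Next comes the level with the other functional: from B3LYP-D3(BJ)/def2-SVP to M06-2X/6-31G(d)//B3LYP-D3(BJ)/def2-SVP the barrier, counted from the separated molecules, rises by 3.8 kcal/mol; both barriers are in electronic energy in the gas phase.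

Now for the height of the saddle point itself: level after level on the same structures (the saddle point and the minima on both sides, from B3LYP-D3(BJ)/def2-SVP), the barrier in electronic energy above the separated molecules in the gas phase reads 11.8 kcal/mol at B3LYP-D3(BJ)/def2-SVP, 10.5 kcal/mol at B3LYP-D3(BJ)/6-31G(d) and 15.6 kcal/mol at M06-2X/6-31G(d).

We turn to the far end of the path, where the product stands against the two starting molecules. For this pair of sides, the calculation gives a reaction energy of -33.8 kcal/mol between the separate, relaxed molecules of the two sides, in electronic energy at B3LYP-D3(BJ)/def2-SVP in the gas phase. Next on the board comes a reaction energy of -35.2 kcal/mol between the separate, relaxed molecules of the two sides, in electronic energy at B3LYP-D3(BJ)/6-31G(d)//B3LYP-D3(BJ)/def2-SVP in the gas phase. Then we write a reaction energy of -41.1 kcal/mol between the separate, relaxed molecules of the two sides, in electronic energy at M06-2X/6-31G(d)//B3LYP-D3(BJ)/def2-SVP in the gas phase. Outside that comparison, ωB97M-V/def2-TZVP, which benchmarks usually find more accurate, gives this step a barrier of 18.4 kcal/mol and a reaction energy of -36.7 kcal/mol on the same geometries.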